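What sits on the reacting atoms? In the diene `CO/[CH:9]=[CH:7]/[CH:4]=[CH2:8]` a methoxy group is bonded to C9, while C8 at the other end is a plain methylene carbon. In the second molecule, `O=C[C:5](Br)=[CH2:2]`, C5 bears both a bromine atom and a formyl group, and C2 is an unsubstituted methylene end.

Which bonds must change? To reach `CO[C@H:9]1[CH:7]=[CH:4][CH2:8][C@:5](Br)(C=O)[CH2:2]1`, C8-C5 forms and C9-C2 forms, and a ring of six carbon atoms results. C4-C7 rises to a double bond. C8-C4 drops to a single bond, C7-C9 drops to a single bond, and C5-C2 drops to a single bond. The methoxy-bearing carbon and the carbon carrying bromine and formyl end up separated by C2. At the saddle point the reacting atoms form a ring of six atoms, in the exo arrangement, with the formyl group s-cis to the C5-C2 double bond.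

How high would one put the climb from the structures alone? The forecaster reasoned that the methoxy group enriches the diene and that formyl and bromine deplete its partner. It reasoned that such a pairing should bring the barrier below that of the unsubstituted parents. The forecaster judged this orientation of the two partners to be the less natural one, and it expected a penalty from that.

How much energy should the ring closure release? The forecaster argued that trading two pi bonds for two sigma bonds should be strongly favourable. It expected the new fully substituted carbon and the lost conjugation of the methoxy group with the diene to trim the gain.

A convention is needed ahead of any energy: barriers are counted from the separated molecules; unless something else is named they are given in electronic energy, in the gas phase, at ωB97M-V/def2-TZVP//B3LYP-D3(BJ)/def2-SVP. For this saddle point the calculation gives an 18.5 kcal/mol barrier in electronic energy above the separated molecules at ωB97M-V/def2-TZVP//B3LYP-D3(BJ)/def2-SVP in the gas phase. The blind forecast of 15.0 kcal/mol for the barrier in electronic energy above the separated molecules at ωB97M-V/def2-TZVP//B3LYP-D3(BJ)/def2-SVP in the gas phase was 3.5 kcal/mol too low.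

The two sides of the step are separated by a reaction energy in electronic energy between the separate, relaxed molecules of the two sides at ωB97M-V/def2-TZVP//B3LYP-D3(BJ)/def2-SVP in the gas phase that comes to -43.8 kcal/mol. On that quantity, the blind forecast of -36.0 kcal/mol for the reaction energy in electronic energy between the separate, relaxed molecules of the two sides at ωB97M-V/def2-TZVP//B3LYP-D3(BJ)/def2-SVP in the gas phase was 7.8 kcal/mol too high.

What do other levels make of the same geometries? With the saddle point and the minima on both sides kept as optimised at B3LYP-D3(BJ)/def2-SVP, the barrier in electronic energy above the separated molecules in the gas phase comes to 12.1 kcal/mol at B3LYP-D3(BJ)/def2-SVP, 22.2 kcal/mol at B3LYP/6-31G(d), 15.9 kcal/mol at B3LYP-D3(BJ)/def2-TZVP, 16.2 kcal/mol at ωB97X-D/def2-SVP and 18.5 kcal/mol at ωB97M-V/def2-TZVP. Against the geometry's own level, in electronic energy in the gas phase, the change from B3LYP-D3(BJ)/def2-SVP to B3LYP/6-31G(d)//B3LYP-D3(BJ)/def2-SVP raises the barrier, counted from the separated molecules, by 10.1 kcal/mol. With the other basis set, in electronic energy in the gas phase, the change from B3LYP-D3(BJ)/def2-SVP to B3LYP-D3(BJ)/def2-TZVP//B3LYP-D3(BJ)/def2-SVP raises the barrier, counted from the separated molecules, by 3.8 kcal/mol. With the other functional, in electronic energy in the gas phase, the change from B3LYP-D3(BJ)/def2-SVP to ωB97X-D/def2-SVP//B3LYP-D3(BJ)/def2-SVP raises the barrier, counted from the separated molecules, by 4.1 kcal/mol.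

What does a surrounding medium do? Going from the gas phase to a conductor-like polarizable continuum model of acetonitrile at B3LYP-D3(BJ)/def2-SVP, in electronic energy, raises the barrier, counted from the separated molecules, by 1.6 kcal/mol. For toluene, going from the gas phase to a conductor-like polarizable continuum model of toluene at B3LYP-D3(BJ)/def2-SVP, in electronic energy, moves the barrier, counted from the separated molecules, by 0.8 kcal/mol, which counts as about the same. In the second toluene model, going from the gas phase to the SMD (solvation model based on density) continuum model of toluene at B3LYP-D3(BJ)/def2-SVP, in electronic energy, moves the barrier, counted from the separated molecules, by 0.4 kcal/mol, which counts as about the same.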